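Start with what is actually drawn, and trust nothing else yet. The reaction as written is `CC(=O)/[CH:5]=[N+:1](/C)[O-:4].N#C/[CH:6]=[CH:7]/C#N>>CC(=O)[C@H:5]1[N:1](C)[O:4][C@@H:7](C#N)[C@@H:6]1C#N`. In the nitrone `CC(=O)/[CH:5]=[N+:1](/C)[O-:4]`, C5 carries one hydrogen and a carbonyl group that ends in a methyl group, and it is doubly bonded to N1. N1 holds a second methyl group, a formal positive charge and O4, which bears the formal negative charge. In `N#C/[CH:6]=[CH:7]/C#N`, C6 and C7 are doubly bonded to each other, and each of them carries one cyano group and one hydrogen.

What has to change? Two bonds form, C5-C6 and O4-C7. C5-N1 drops to a single bond, and C6-C7 drops to a single bond. The atoms N1, C5, C6, C7 and O4 then make up a ring of five atoms, with the carbonyl group on C5 and a cyano group on each of C6 and C7.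

Where, then, is the fork? Both paths make the same bonds, and they part in the product. Path 1 ends at `CC(=O)[C@@H:5]1[C@@H:6](C#N)[C@H:7](C#N)[O:4][N:1]1C` and path 2 at `CC(=O)[C@H:5]1[C@@H:6](C#N)[C@H:7](C#N)[O:4][N:1]1C`. Read centre by centre, the two drawings differ at C5, and the centres at C6 and C7 are drawn alike. A drawing says nothing about the way there, and three things remain to be known. How far have the new bonds come at each transition state? How high is each barrier? What, if anything, tells the two transition states apart?

Begin with shape. On each path the reacting atoms form a ring of five atoms at the transition state, and each transition state is s-trans: the non-reacting carbonyl group on C5 has its oxygen on the side of its bond to C5 away from the double bond C5-N1. The two paths share that word, and the questions stand.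

Does one new bond run ahead of the other? Any answer needs a measure, and here it is this: bond orders are Wiberg bond orders in the IAO basis and charges are IAO charges, at B3LYP-D3(BJ)/def2-SVP. In the calculation, at the transition state of path 1, C5-C6 and O4-C7 are about equally far along, and O4-C7 and C5-C6 are about equally far along at the transition state of path 2. Where does each saddle point stand between the two ends of its path? The transition state is central in both paths.

Now comes the question that needs an energy, and with it a convention: unless the sentence names something else, read every energy as electronic energy at ωB97M-V/def2-TZVP on geometries from B3LYP-D3(BJ)/def2-SVP in the gas phase and every barrier as measured from the separated molecules. How high is each barrier above that common zero? Going from path 1 to path 2 raises the barrier in electronic energy above the separated molecules at ωB97M-V/def2-TZVP//B3LYP-D3(BJ)/def2-SVP in the gas phase by 3.3 kcal/mol, from 7.3 kcal/mol to 10.6 kcal/mol. On these barriers, path 1 is favoured over path 2, of the paths computed.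

Where does the gap come from? Set the two transition states side by side, item by item: the two paths are about the same in the mean share of their change in bond order that the two forming bonds have made, the charge on C5, the charge on O4, the charge on C6 and the synchronicity, all at the transition state. One atom stands outside that list, C7. Path 1 shows a charge of -0.10 e on C7 at the transition state of path 1, and path 2 shows a charge of -0.08 e on C7 at the transition state of path 2.

What about the two ends of the paths, the products themselves? The reaction energy in electronic energy between the separate, relaxed molecules of the two sides at ωB97M-V/def2-TZVP//B3LYP-D3(BJ)/def2-SVP in the gas phase on path 1, -29.0 kcal/mol, is lower than that on path 2, -26.5 kcal/mol.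

A careful reader also checks the gap at the level of the geometries: the barrier in electronic energy above the separated molecules at B3LYP-D3(BJ)/def2-SVP in the gas phase on path 1, 4.8 kcal/mol, is lower than that on path 2, 7.4 kcal/mol.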